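Bonds change at a carbonyl carbon and at a ruthenium centre in this step: `Cc1ccc2c(c1NC(=O)c1ccccc1)OCC[C:5]2=[O:4].[RuH2:3]<-1<-2(<-[P](C(C)C)(C(C)C)CC[NH:6]1CC[P]2(C(C)C)C(C)C)<-[C-]#[O+]>>Cc1ccc2c(c1NC(=O)c1ccccc1)OCC[C@@H:5]2[O-:4].[RuH+:3]<-1<-2(<-[C-]#[O+])<-[P](CC[NH:6]2CC[P]1(C(C)C)C(C)C)(C(C)C)C(C)C`. As drawn, C5-H3 forms, and Ru3-H3 breaks. As drawn, the step is a hydride transfer from ruthenium to a carbonyl carbon, which gives an ion pair. The acceptor is a chromanone, whose ketone C5-O4 lies in a six-membered ring that contains an ether oxygen and is fused to a benzene ring. That benzene ring bears a methyl group and, beside it, a benzoylamino group, on the carbon adjacent to the one carrying the ether oxygen. A neural network potential named OrbMol v2 gave geometries and energies. Turning to the donor, at the start Ru3 carries carbon monoxide and an amine pincer with two diisopropylphosphino arms. The metal also carries H3 and a second hydride, and the pincer nitrogen N6 carries H6. In the drawn end, C5 bears the former H3, O4 carries a negative charge, and Ru3 carries a positive charge.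

The drawing leaves several questions open. How do the partners stand before H3 moves? How far has H3 travelled at the top of the barrier, and has H6 already reached O4 there? What holds O4 in the final form, and has H3 fully parted from Ru3? The three points of the step take these questions in turn.

At the start the two drawn molecules make up a single complex. No bond lengths are given for the start and the end, as too few were checked. At the top of the barrier C5-H3 measures 1.59 Å, and Ru3-H3 is 1.80 Å at the top of the barrier. O4···H6 is 1.87 Å at the top of the barrier, while N6-H6 is 1.03 Å at the top of the barrier. O4-C5 comes to 1.26 Å at the top of the barrier, and Ru3-N6 reads 2.18 Å at the top of the barrier. The angle Ru3-H3-C5 measures 146° at the top of the barrier, and the angle N6-H6-O4 measures 150° at the top of the barrier. The step ends at an ion pair, in which O4 is held by H6 on N6. The drawing omits it, but at the end H3 is still held by Ru3 as well.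

OrbMol v2 approximates ωB97M-V/def2-TZVPD, and a small network trained at that level on similar steps corrected the electronic energies. What does the step cost, and where does the final form lie against the starting form? Barriers count from the starting form, as gas-phase electronic energy. The forward step carries a 13.8 kcal/mol barrier. The start is one located arrangement of the partners, in one conformer, which need not be the lowest. The end lies 5.9 kcal/mol above the start, which leaves 7.9 kcal/mol for the reverse step. Zero-point energy is left out of the electronic energies, and a hydrogen moves in this step.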